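`CC/[C:1](=[N:5]\C)[O:2][c:8]1ccccc1>>CC[C:1]([N:5](C)[c:8]1ccccc1)=[O:2]`

`COC/[C:1](=[N:5]\C)[O:2][c:8]1ccccc1>>COC[C:1]([N:5](C)[c:8]1ccccc1)=[O:2]`

Taken from left to right as drawn, the one reaction is a Chapman rearrangement and so is the other.

A single group separates the two reactions: the ethyl member bears an ethyl group where the methoxymethyl member bears a methoxymethyl group. On the left-hand side of each stands an imidate: N5 on C1 carries a methyl group, and O2 on C1 carries a phenyl ring through its ring carbon C8. On the right-hand side stands a tertiary amide, in which N5 carries both the methyl group and the phenyl ring, and O2 is a carbonyl oxygen bonded to C1 alone. The right-hand side of both members has a C8-N5 bond that the left-hand side lacks, and the C8-O2 bond of the left-hand side is gone. O2-C1 rises to a double bond, and C1-N5 drops to a single bond. The changed group sits on C1 on both sides, directly on an atom whose bonds change. Its attaching atom is a methylene carbon in both members. In the ethyl member that carbon carries a terminal methyl group; in the methoxymethyl member it carries an ether oxygen, and the methyl group stands on that oxygen. The ether oxygen has no bond to any of C1, O2, N5 or C8 on either side.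

Either member's reaction energy is a difference between the reactant and the product, each at its lowest located minimum: right-hand side less left-hand side; gas phase and electronic energy are common to the four reaction energies; lower means further towards the negative; at 1.0 kcal/mol or less apart, two reaction energies are too close to call; the same structures, those optimised at B3LYP-D3(BJ)/def2-SVP, are used at both levels. At B3LYP-D3(BJ)/def2-SVP the reaction energy of the ethyl member is -22.1 kcal/mol and that of the methoxymethyl member -20.9 kcal/mol, so that the ethyl member lies 1.2 kcal/mol lower. The ethyl member's reaction energy at ωB97M-V/def2-TZVP amounts to -20.7 kcal/mol, the methoxymethyl member's to -21.1 kcal/mol; the two differ by 0.4 kcal/mol: too close to call. The difference, the methoxymethyl member's reaction energy less the ethyl member's, is itself a reaction energy: that of a formal exchange, the methoxymethyl member's reaction run forwards and the ethyl member's run backwards. From B3LYP-D3(BJ)/def2-SVP to ωB97M-V/def2-TZVP, +1.4 kcal/mol is the shift of the ethyl member's reaction energy and -0.2 kcal/mol that of the methoxymethyl member's; that takes the difference from +1.2 kcal/mol to -0.4 kcal/mol: a change of 1.6 kcal/mol. For this class the count runs over 178 pairs, which draw on 132 reactions: 0.5 kcal/mol is the median size of a difference's change, 1.3 kcal/mol that of a reaction energy's shift; in eight pairs out of ten the change is 0.9 kcal/mol or less; 67 pairs can be ranked at B3LYP-D3(BJ)/def2-SVP, and at ωB97M-V/def2-TZVP the ranking is unchanged in 48, reversed in none and lost, as too close, in 19; this pair is part of that count. If the pair is a new one of this class, the difference at ωB97M-V/def2-TZVP can be put equal to the one at B3LYP-D3(BJ)/def2-SVP, a rule that is off by 0.9 kcal/mol or less eight times out of ten; in 48 of the 67 ranked pairs the lower member stays the same; single reaction energies are shifted at least twice as much, 1.3 kcal/mol against 0.5 kcal/mol in the median; agreement between the two settings is counted; the accuracy of either level is a separate matter. Carried over unchanged, this pair's difference would be off by 1.6 kcal/mol, outside the 0.9 kcal/mol allowed; and a ranking is possible at B3LYP-D3(BJ)/def2-SVP (the ethyl member lower) but not at ωB97M-V/def2-TZVP.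

How often such an estimate holds was counted on some computed cases of the class; for further cases it may hold less often.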